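Question: for the oxygen transfer from `C[C:7](=[O:2])[O:10][OH:5]` to `[CH2:9]=[CH:6]O[Si](C)(C)C`, how high is the barrier at each of the levels applied to the same optimised structures?

Answer. Start with the bonds. C9-O5 forms and C6-O5 forms, so that O5 bridges the two carbon atoms of the alkene and a three-membered ring closes in `C[Si](C)(C)O[C@H:6]1[CH2:9][O:5]1`. O5-O10 breaks, which takes O5 out of the peroxy group. O5-H5 breaks and H5-O2 forms, which moves the hydrogen atom to the oxygen atom that was drawn as the carbonyl oxygen. Within the drawn structures C9-C6 drops to a single bond, O10-C7 rises to a double bond, and C7-O2 drops to a single bond. The second product is `CC(=O)O`. With its labels the whole step is written `C[Si](C)(C)O[CH:6]=[CH2:9].C[C:7](=[O:2])[O:10][OH:5]>>C[Si](C)(C)O[C@H:6]1[CH2:9][O:5]1.C[C:7]([OH:2])=[O:10]`.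

The saddle point and the minima on both sides were optimised at B3LYP-D3(BJ)/def2-SVP; each further level is a single point on those structures. What remains open? How high is the barrier at the level of the optimisation, what do the further levels give for it, and by how much does each of them differ from the level of the optimisation?

The convention comes next: the level is B3LYP-D3(BJ)/def2-SVP in the gas phase and the energies are given in electronic energy, unless something else is named; a barrier is counted from the separated molecules.

At the level of the optimisation the result is a barrier of 6.2 kcal/mol in electronic energy above the separated molecules at B3LYP-D3(BJ)/def2-SVP in the gas phase. What do the further levels give, taken in the order of their names? The next entry is a barrier of 11.2 kcal/mol in electronic energy above the separated molecules at B3LYP/def2-SVP//B3LYP-D3(BJ)/def2-SVP in the gas phase. Then the calculation finds a barrier of 10.0 kcal/mol in electronic energy above the separated molecules at B3LYP/6-31G(d)//B3LYP-D3(BJ)/def2-SVP in the gas phase. After that comes a barrier of 10.4 kcal/mol in electronic energy above the separated molecules at PBE0-D3(BJ)/def2-SVP//B3LYP-D3(BJ)/def2-SVP in the gas phase. The list of barriers ends with a barrier of 13.1 kcal/mol in electronic energy above the separated molecules at PBE0-D3(BJ)/def2-TZVP//B3LYP-D3(BJ)/def2-SVP in the gas phase.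

How does the energy of the products stand against that of the reactants? The optimisation level has a reaction energy of -50.1 kcal/mol in electronic energy between the separate, relaxed molecules of the two sides at B3LYP-D3(BJ)/def2-SVP in the gas phase. Then comes a reaction energy of -50.1 kcal/mol in electronic energy between the separate, relaxed molecules of the two sides at B3LYP/def2-SVP//B3LYP-D3(BJ)/def2-SVP in the gas phase. Beside it stands a reaction energy of -49.1 kcal/mol in electronic energy between the separate, relaxed molecules of the two sides at B3LYP/6-31G(d)//B3LYP-D3(BJ)/def2-SVP in the gas phase. The following entry is a reaction energy of -55.3 kcal/mol in electronic energy between the separate, relaxed molecules of the two sides at PBE0-D3(BJ)/def2-SVP//B3LYP-D3(BJ)/def2-SVP in the gas phase. The series closes with a reaction energy of -52.1 kcal/mol in electronic energy between the separate, relaxed molecules of the two sides at PBE0-D3(BJ)/def2-TZVP//B3LYP-D3(BJ)/def2-SVP in the gas phase.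

Now the shifts of the barrier, in the same order of levels. Going from B3LYP-D3(BJ)/def2-SVP to B3LYP/def2-SVP//B3LYP-D3(BJ)/def2-SVP, in electronic energy in the gas phase, raises the barrier, counted from the separated molecules, by 5.0 kcal/mol. Going from B3LYP-D3(BJ)/def2-SVP to B3LYP/6-31G(d)//B3LYP-D3(BJ)/def2-SVP, in electronic energy in the gas phase, raises the barrier, counted from the separated molecules, by 3.8 kcal/mol. Going from B3LYP-D3(BJ)/def2-SVP to PBE0-D3(BJ)/def2-SVP//B3LYP-D3(BJ)/def2-SVP, in electronic energy in the gas phase, raises the barrier, counted from the separated molecules, by 4.2 kcal/mol. Going from B3LYP-D3(BJ)/def2-SVP to PBE0-D3(BJ)/def2-TZVP//B3LYP-D3(BJ)/def2-SVP, in electronic energy in the gas phase, raises the barrier, counted from the separated molecules, by 7.0 kcal/mol.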